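The bonds to make and break can be read straight off `CC(=O)[N-:7][N+:8](C)=[CH2:2].C[C:6]#[C:1]c1ncco1>>CC(=O)[N:7]1[N:8](C)[CH2:2][C:1](c2ncco2)=[C:6]1C`: C2-C1 and N7-C6 form, and no bond breaks as drawn. C2-N8 drops to a single bond. C1-C6 is triple on the left and double on the right. As drawn, from left to right, this step is a 1,3-dipolar cycloaddition of an azomethine imine to an alkyne. C2 is the methylene carbon on N8, which also carries a methyl group, and N7 carries the acetyl group. On the alkyne, C1 bears the oxazole ring and C6 a methyl group. In the product, N7, N8, C2, C1 and C6 make a five-membered ring.

As a synthetic chemist I want two things from a calculation like this. How high is the barrier to closing that ring? And how far does the number differ from one level of theory to another? The saddle point and the minima on both sides were optimised at B3LYP-D3(BJ)/def2-SVP, and every other level here is a single point on those structures. Here the level is B3LYP-D3(BJ)/def2-SVP in the gas phase, energies are told in electronic energy and a barrier is measured from the complex of the two partners, save where something else is named. Closing the ring costs a barrier that comes to 12.6 kcal/mol above the complex of the two partners, in electronic energy at B3LYP-D3(BJ)/def2-SVP in the gas phase.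

Now the other levels, one functional at a time. The round opens with a barrier that comes to 15.2 kcal/mol above the complex of the two partners, in electronic energy at B3LYP/def2-SVP//B3LYP-D3(BJ)/def2-SVP in the gas phase. A change of basis set brings a barrier that comes to 15.0 kcal/mol above the complex of the two partners, in electronic energy at B3LYP/6-31G(d)//B3LYP-D3(BJ)/def2-SVP in the gas phase. The next functional comes with a barrier that comes to 11.1 kcal/mol above the complex of the two partners, in electronic energy at PBE0-D3(BJ)/def2-SVP//B3LYP-D3(BJ)/def2-SVP in the gas phase. Its other basis set brings a barrier that comes to 12.5 kcal/mol above the complex of the two partners, in electronic energy at PBE0-D3(BJ)/def2-TZVP//B3LYP-D3(BJ)/def2-SVP in the gas phase. The last level in the round gives a barrier that comes to 15.4 kcal/mol above the complex of the two partners, in electronic energy at M06-2X/6-311+G(d,p)//B3LYP-D3(BJ)/def2-SVP in the gas phase.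

Now the reaction energies, in the same order. For the finished ring, the calculation opens with a reaction energy that comes to -55.4 kcal/mol between the minima at the two ends of the path, in electronic energy at B3LYP-D3(BJ)/def2-SVP in the gas phase. Then comes a reaction energy that comes to -52.2 kcal/mol between the minima at the two ends of the path, in electronic energy at B3LYP/def2-SVP//B3LYP-D3(BJ)/def2-SVP in the gas phase. Next stands a reaction energy that comes to -51.5 kcal/mol between the minima at the two ends of the path, in electronic energy at B3LYP/6-31G(d)//B3LYP-D3(BJ)/def2-SVP in the gas phase. The following entry is a reaction energy that comes to -65.1 kcal/mol between the minima at the two ends of the path, in electronic energy at PBE0-D3(BJ)/def2-SVP//B3LYP-D3(BJ)/def2-SVP in the gas phase. After it comes a reaction energy that comes to -59.9 kcal/mol between the minima at the two ends of the path, in electronic energy at PBE0-D3(BJ)/def2-TZVP//B3LYP-D3(BJ)/def2-SVP in the gas phase. The round closes with a reaction energy that comes to -54.4 kcal/mol between the minima at the two ends of the path, in electronic energy at M06-2X/6-311+G(d,p)//B3LYP-D3(BJ)/def2-SVP in the gas phase.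

How far does each level stand from the one that produced the structures? Going from B3LYP-D3(BJ)/def2-SVP to B3LYP/def2-SVP//B3LYP-D3(BJ)/def2-SVP, in electronic energy in the gas phase, raises the barrier, counted from the complex of the two partners, by 2.6 kcal/mol. Next, going from B3LYP-D3(BJ)/def2-SVP to B3LYP/6-31G(d)//B3LYP-D3(BJ)/def2-SVP, in electronic energy in the gas phase, raises the barrier, counted from the complex of the two partners, by 2.4 kcal/mol. For the next functional, going from B3LYP-D3(BJ)/def2-SVP to PBE0-D3(BJ)/def2-SVP//B3LYP-D3(BJ)/def2-SVP, in electronic energy in the gas phase, lowers the barrier, counted from the complex of the two partners, by 1.5 kcal/mol. With its other basis set, going from B3LYP-D3(BJ)/def2-SVP to PBE0-D3(BJ)/def2-TZVP//B3LYP-D3(BJ)/def2-SVP, in electronic energy in the gas phase, moves the barrier, counted from the complex of the two partners, by 0.1 kcal/mol: the two values count as about the same. Finally, going from B3LYP-D3(BJ)/def2-SVP to M06-2X/6-311+G(d,p)//B3LYP-D3(BJ)/def2-SVP, in electronic energy in the gas phase, raises the barrier, counted from the complex of the two partners, by 2.8 kcal/mol.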